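`CC[O:8][C:3]1(CC(C)C)[N:1]=[N:7]1>>CC[O:8][C:3]CC(C)C.[N:1]#[N:7]`

`CC[O:8][C:3]1(COC(C)(C)C)[N:1]=[N:7]1>>CC[O:8][C:3]COC(C)(C)C.[N:1]#[N:7]`

Taken from left to right as drawn, each of the two reactions is a loss of dinitrogen from a diazirine to a carbene.

A single group separates the two reactions: where the isopropyl member carries an isopropyl group, the tert-butoxy member carries a tert-butoxy group. On the left-hand side of each reaction stands one molecule, built on a three-membered diazirine ring. C3, N1 and N7 make up that ring, with a double bond between N1 and N7. C3 also bears an ethoxy group through O8, and a methylene carbon, which holds the changed group. The isopropyl group is attached there through its central carbon, the tert-butoxy group through its oxygen. On the right-hand side of each reaction stand two molecules, the carbene and dinitrogen. C3-N1 and C3-N7 are gone, so the ring is open and C3 has two neighbours, O8 and the methylene carbon. N1 and N7 form a molecule of their own, joined by a triple bond. That third bond between N1 and N7 is the bond the right-hand side has and the left-hand side has not. On both sides the changed group sits on the methylene carbon, one atom away from C3.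

The four numbers rest on the structures optimised at B3LYP-D3(BJ)/def2-SVP; which member has the lower, that is the more negative, reaction energy is said only for differences above 1.0 kcal/mol; the reaction energies compared are electronic ones, for the gas phase; right-hand side less left-hand side, taken between the separate, relaxed molecules of the two sides: that is either member's reaction energy. For the reaction energy at B3LYP-D3(BJ)/def2-SVP the calculation returns 4.0 kcal/mol for the isopropyl member and 3.9 kcal/mol for the tert-butoxy member: too close to call, the difference being 0.1 kcal/mol. At ωB97M-V/def2-TZVP the isopropyl member shows a reaction energy of -3.0 kcal/mol, the tert-butoxy member one of -1.2 kcal/mol; the isopropyl member's reaction energy is the lower of the two, by 1.8 kcal/mol. The difference, the tert-butoxy member's reaction energy less the isopropyl member's, is itself a reaction energy: that of a formal exchange, the tert-butoxy member's reaction run forwards and the isopropyl member's run backwards. From B3LYP-D3(BJ)/def2-SVP to ωB97M-V/def2-TZVP, -7.0 kcal/mol is the shift of the isopropyl member's reaction energy and -5.1 kcal/mol that of the tert-butoxy member's; the difference was -0.1 kcal/mol and becomes +1.8 kcal/mol: a change of 1.9 kcal/mol. Within the class (102 counted pairs from 78 reactions), the median shift of a reaction energy is 6.2 kcal/mol in size, the median change of a difference 0.4 kcal/mol; eight in ten differences change by 0.9 kcal/mol or less; a lower member can be named at B3LYP-D3(BJ)/def2-SVP in 64 pairs: at ωB97M-V/def2-TZVP the same member is lower in 55, the other in none, and the call is too close in 9; this pair was itself counted for the class. For one more pair from the class, the difference at ωB97M-V/def2-TZVP can be put equal to the one at B3LYP-D3(BJ)/def2-SVP, a rule that is off by 0.9 kcal/mol or less eight times out of ten; in 55 of the 64 ranked pairs the lower member stays the same; a difference changes by 0.4 kcal/mol in the median, a reaction energy on its own shifts by 6.2 kcal/mol: at least twice as much; the accuracy of either level is not what these counts test. In this pair the difference changes by 1.9 kcal/mol, outside the rule's 0.9 kcal/mol; and a ranking is possible at ωB97M-V/def2-TZVP (the isopropyl member lower) but not at B3LYP-D3(BJ)/def2-SVP.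

How often such an estimate holds was counted on some computed cases of the class; for further cases it may hold less often.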